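In `CC(C)(C)N[CH2:1][C@H:2]([O:9][C:4](C)=[O:8])COc1ccc(-c2ncc([nH]2)C(F)(F)F)cn1>>C[C:4]([OH:8])=[O:9].N(/[CH:1]=[CH:2]/COc1ncc(cc1)-c1[nH]c(cn1)C(F)(F)F)C(C)(C)C`, three bonds are at stake: O8-H1 forms, O9-C2 breaks and C1-H1 breaks. As drawn, the step is a loss of acetic acid from an acetate. A name settles nothing, so the drawing deserves a careful reading. C1 carries H1 and the nitrogen of the tert-butylamino group. Its neighbour C2 carries O9 and a methylene group; that methylene is bonded to an oxygen on a pyridine ring, and the pyridine bears an imidazole ring with the trifluoromethyl group on it. C4 is the carbon of the acetate, bonded to O9 and doubly bonded to O8, the carbonyl oxygen. In the reactant H1 is on C1; in the acid the former H1 is on O8. In the drawn products, C4-O8 drops to a single bond, C4-O9 becomes a double bond and C2-C1 turns into a double bond.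

What does the drawing leave open? How stretched is O9-C2 at the transition state? Where does H1 stand between C1 and O8? Do C4-O8, C4-O9 and C2-C1 lie between single and double bonds there? And what is the barrier? Each of these needs a number before anything can be claimed.

Wiberg bond orders were computed with GFN2-xTB. In the reactant, the calculation yields an O9-C2 distance of 1.45 Å at the start of the path and C1-H1 measuring 1.10 Å at the reactant end. The three bonds in question then show lengths of 1.44 Å for O8-H1 and 2.12 Å for O9-C2 and 1.27 Å for C1-H1 in the transition structure. The acid carries O8-H1 of length 0.98 Å at the product end of the path.

Distances leave the bonding itself open, and a sceptic asks for it next. Bonding to H1 comes to an O8-H1 bond order of 0.27 in the transition state and a C1-H1 bond order of 0.50. The bond to the acetate oxygen on C2 shows an O9-C2 bond order of 0.23. What of the three bonds drawn with a changed multiplicity? The computed structure has a C4-O8 bond order of 1.42, a C4-O9 bond order of 1.49 and a C2-C1 bond order of 1.35.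

Only now can the question of height be asked. Gas-phase electronic energy is meant, measured from the minimum at the start of the path. OrbMol v2 (a neural network potential) provided both geometries and energies. The potential was trained to match ωB97M-V with def2-TZVPD. Electronic energies were corrected by a small network trained on related steps at the potential's target DFT level. How high is the climb? The computation gives a barrier of 50.8 kcal/mol. And where does the step finish? It comes out with a 1.8 kcal/mol reaction energy, between the two end minima, with the products still together as one complex. The barrier comes from one starting conformer. The electronic energies hold no zero-point energy, while a hydrogen moves in this step.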